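`O=[S:8]1(=O)[CH2:6][CH:4]=[CH:5][CH:3]=[C:2](c2ccoc2)[CH2:7]1`

Start with C6-S8 and C7-S8, the two bonds that tie S8 to carbon in `O=[S:8]1(=O)[CH2:6][CH:4]=[CH:5][CH:3]=[C:2](c2ccoc2)[CH2:7]1>>O=[S:8]=O.c1cc([C:2](/[CH:3]=[CH:5]\[CH:4]=[CH2:6])=[CH2:7])co1`. The step drawn here, read from left to right, is a cheletropic loss of sulfur dioxide from a 2,7-dihydrothiepine 1,1-dioxide to a hexa-1,3,5-triene whose middle double bond is cis along the chain.

What does the reactant look like at these atoms? It is a seven-membered ring, running S8, C6, C4, C5, C3, C2, C7 and closed by the bond from C7 back to S8. S8 carries two oxygens, each drawn with a double bond. C6 and C7 are methylene carbons, each with two hydrogens. C4 is double-bonded to C5, and C3 to C2. C2 also carries a furan ring, bonded through the carbon beta to the furan oxygen.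

What is lost from the ring? C6-S8 breaks and C7-S8 breaks in the same step, and S8 departs with its two oxygens as sulfur dioxide. The drawing joins no new pair of atoms.

What is new in the triene? C6-C4, C5-C3 and C2-C7 each rises to a double bond, while C4-C5 and C3-C2 each drops to a single bond. C6 and C7 each end the chain as a terminal methylene, and C2 bears the furan ring.

Gas phase, electronic energies, barriers from the reactant at its lowest located minimum; the geometries come from B3LYP-D3(BJ)/def2-SVP. The barrier of this step: 20.4 kcal/mol at B3LYP-D3(BJ)/def2-SVP; 37.3 kcal/mol at ωB97M-V/def2-TZVP; the move, +16.9 kcal/mol. Of its class 109 steps are computed alike: for them that move has a median of +16.9 kcal/mol, and eight of ten lie between +16.1 kcal/mol and +17.3 kcal/mol: this step lies inside that span. Take the barrier at B3LYP-D3(BJ)/def2-SVP of a next step computed alike and add the median of its class; the barrier at ωB97M-V/def2-TZVP should lie within 0.8 kcal/mol of that: of the steps counted, eight of ten or more bear that out. Left as it stands, this step's 20.4 kcal/mol at B3LYP-D3(BJ)/def2-SVP lies 16.9 kcal/mol from its barrier at ωB97M-V/def2-TZVP; the class's median added gives a sum of 37.3 kcal/mol, 0.0 kcal/mol away: within the allowance. This step is one of the 109 steps counted.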